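Start with what sits on the reacting carbons in `COC(=O)C[C:1](/[CH:6]=[CH:2]/COC[CH:5]=[CH2:9])=[CH2:8]>>COC(=O)C[C:1]1=[CH:6][C@H:2]2COC[C@H:5]2[CH2:9][CH2:8]1`. C1 carries a methylene arm that ends in the methyl ester group, and it is double-bonded to C8, a bare methylene end. C6 has only a hydrogen on it and stands between C1 and C2, with a double bond to C2. C2 holds the tether: a methylene group, the ether oxygen and a second methylene group lead from it to C5. C5 is double-bonded to C9, the other bare methylene end. So both reacting partners sit in one molecule: C8, C1, C6 and C2 make a run of two conjugated double bonds, and C5 and C9 make a third double bond at the other end of the tether.

As drawn, from left to right, this step is an intramolecular Diels-Alder reaction.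

Reading the two sides of the arrow, two bonds form, C2-C5 and C8-C9. C6-C1 rises to a double bond. C2-C6 drops to a single bond, as do C1-C8 and C5-C9. The product has a ring of six carbons fused to a five-membered ring that holds the ether oxygen, and the ester arm stays outside both rings.

Two things stay open from the drawing: how high the climb is and where along the path the top stands. For those, the calculation has to speak. Unless the sentence names something else, read every energy as electronic energy at B3LYP-D3(BJ)/def2-SVP in the gas phase and every barrier as measured from the minimum at the reactant end of the path. The bond orders are of Wiberg's kind, in the IAO basis.

Where does the transition state lie? 45% of the stretch of the path in which the bonds change lies before the transition state. Look at C2 and C5, and at C8 and C9, at that point. At 45% of the stretch of the path in which the bonds change, the electronic energy at B3LYP-D3(BJ)/def2-SVP in the gas phase is 16.1 kcal/mol above the minimum at the reactant end of the path, with C2-C5 at 2.31 Å (bond order 0.30), C8-C9 at 2.20 Å (0.39).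

How high is that top? The calculation gives a 16.1 kcal/mol barrier in electronic energy above the minimum at the reactant end of the path at B3LYP-D3(BJ)/def2-SVP in the gas phase, alongside a 21.5 kcal/mol barrier in electronic energy above the minimum at the reactant end of the path at ωB97M-V/def2-TZVP//B3LYP-D3(BJ)/def2-SVP in the gas phase.

How far have the two forming bonds come at the transition state? The two forming bonds have made 34% of their change in bond order at the transition state, on average: by that measure (under 40% early, over 60% late) it is early; where it lies on the way, in per cent of the stretch, is another measure. The path runs in one stage. The transition state carries a cis ring fusion at C2-C5, the bond where the two rings meet.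

Now look again at C2 and C5, and at C8 and C9, on the far side of the top. At 99% of the stretch of the path in which the bonds change, the electronic energy at B3LYP-D3(BJ)/def2-SVP in the gas phase is 28.0 kcal/mol below the minimum at the reactant end of the path, with C2-C5 at 1.70 Å (bond order 0.91), C8-C9 at 1.60 Å (0.97).

The path goes on beyond the point at 99% of that stretch: the energy there is still 13.4 kcal/mol above the minimum at the product end of the path. The step as drawn carries a -41.4 kcal/mol reaction energy in electronic energy between the minima at the two ends of the path at B3LYP-D3(BJ)/def2-SVP in the gas phase.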